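In `[N-:1]=[N+:5]=[O:9].COC(OC)[CH:4]=[CH2:6]>>COC(OC)[C@H:4]1[O:9][N:5]=[N:1][CH2:6]1`, two bonds have to be made, O9-C4 and N1-C6, and two drawn double bonds, O9-N5 and C4-C6, each drop to a single bond. The step drawn here, read from left to right, is a 1,3-dipolar cycloaddition of nitrous oxide to an alkene. Nitrous oxide, `[N-:1]=[N+:5]=[O:9]`, is a chain of three atoms: N1 at one end with the formal negative charge, N5 in the middle with the formal positive charge and a double bond to each neighbour, and O9 at the other end. The alkene, `COC(OC)[CH:4]=[CH2:6]`, has its double bond between C4 and C6: C6 is a methylene end with two hydrogens, and C4 bears one hydrogen and a dimethoxymethyl group, whose carbon holds one hydrogen and two methoxy groups. As drawn, the oxygen end of nitrous oxide, O9, is joined to C4, the carbon with the dimethoxymethyl group, and the nitrogen end, N1, is joined to the methylene carbon C6. At the saddle point O9, N5, N1, C6 and C4 form a ring of five atoms. The product, `COC(OC)[C@H:4]1[O:9][N:5]=[N:1][CH2:6]1`, is a neutral five-membered ring closed by the two new bonds, with both formal charges gone and C4 a stereocentre bearing O9. Harmonic frequencies, geometries and energies all come from B3LYP-D3(BJ)/def2-SVP; ideal gases, 1 atm each, 298.15 K; both barriers are heights above the separated molecules; throughout this class two molecules meet at the saddle point. From electronic to Gibbs free energy a barrier adds three changes: zero-point energy, thermal enthalpy, and entropy times minus the temperature. A correction of +11.7 kcal/mol leads from this step's barrier of 22.5 kcal/mol in electronic energy to 34.2 kcal/mol in free energy. At the saddle point the two partners travel and tumble as one body; the free motion that is lost shows in the entropy term, +11.5 kcal/mol by itself. Four in five corrections among 284 counted steps of this class fall between +11.7 kcal/mol and +12.7 kcal/mol; the median is +12.1 kcal/mol; the step told here lies at the lower end of that range. An estimate for a further step of the class: its electronic barrier and 12.1 kcal/mol on top, give or take 0.6 kcal/mol; at least four counted steps in five bear that out. Tried on this step: 22.5 kcal/mol and 12.1 kcal/mol add up to 34.6 kcal/mol; the calculation gives 34.2 kcal/mol: 0.4 kcal/mol off, inside the margin.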